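`C/[N+:1]([CH2-:3])=[CH:9]\C#N.COC(=O)[CH:5]=[CH2:7]`

Let us put the bonds on the board. C9-C7 forms and C3-C5 forms, and these join `C/[N+:1]([CH2-:3])=[CH:9]\C#N` to `COC(=O)[CH:5]=[CH2:7]`. In the first molecule N1 carries the formal positive charge, the methylene carbon C3 the negative one, and C9 bears the cyano group. In the second molecule C5 bears the ester group and C7 is the free methylene end. C7-C5 drops to a single bond, and so does N1-C9. In the drawn product, `COC(=O)[C@H:5]1[CH2:3][N:1](C)[C@H:9](C#N)[CH2:7]1`, the ring has five members, with nitrogen between two carbons. The transition state that we have is the exo one, with the acrylate s-cis.

Now, what do we mean when we ask how high the barrier is? From which starting point do we count? Which level of theory gives the energy? And does a surrounding medium move it? One saddle point, several questions.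

We need a convention before we write any value: barriers are counted from the separated molecules; unless something else is named they are given in electronic energy, in the gas phase, at ωB97M-V/def2-TZVP//B3LYP-D3(BJ)/def2-SVP. On that footing the calculation gives a barrier in electronic energy above the separated molecules at ωB97M-V/def2-TZVP//B3LYP-D3(BJ)/def2-SVP in the gas phase that comes to -4.6 kcal/mol.

What do we get when the two molecules have already met before they react? That is a second starting point for us. From there we find a barrier in electronic energy above the complex of the two partners at ωB97M-V/def2-TZVP//B3LYP-D3(BJ)/def2-SVP in the gas phase that comes to 1.9 kcal/mol. Same saddle point, another zero.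

How far apart do the two zeros lie at the level of the geometry itself? There, counted from the complex of the two partners the barrier in electronic energy at B3LYP-D3(BJ)/def2-SVP in the gas phase is 8.6 kcal/mol higher than counted from the separated molecules. Keep basis-set superposition in mind: with a double-zeta basis, partners that sit close use each other's basis functions, so the complex and the saddle point both come out a few kcal/mol too low relative to the separated molecules.

Next we keep the geometries and change only the level. Set side by side, with the saddle point and the minima on both sides kept as optimised at B3LYP-D3(BJ)/def2-SVP, the barrier in electronic energy above the separated molecules in the gas phase comes to -7.3 kcal/mol at B3LYP-D3(BJ)/def2-SVP, -4.5 kcal/mol at M06-2X/def2-TZVP, -8.4 kcal/mol at PBE0-D3(BJ)/def2-SVP, -5.5 kcal/mol at ωB97X-D/def2-SVP and -4.6 kcal/mol at ωB97M-V/def2-TZVP. Each one can be read against the geometry's own level. For the first, in electronic energy in the gas phase, the change from B3LYP-D3(BJ)/def2-SVP to M06-2X/def2-TZVP//B3LYP-D3(BJ)/def2-SVP raises the barrier, counted from the separated molecules, by 2.8 kcal/mol. For the second, in electronic energy in the gas phase, the change from B3LYP-D3(BJ)/def2-SVP to PBE0-D3(BJ)/def2-SVP//B3LYP-D3(BJ)/def2-SVP lowers the barrier, counted from the separated molecules, by 1.2 kcal/mol. For the third, in electronic energy in the gas phase, the change from B3LYP-D3(BJ)/def2-SVP to ωB97X-D/def2-SVP//B3LYP-D3(BJ)/def2-SVP raises the barrier, counted from the separated molecules, by 1.7 kcal/mol.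

The medium comes at the end of our list. For the continuum of toluene, going from the gas phase to a conductor-like polarizable continuum model of toluene at B3LYP-D3(BJ)/def2-SVP, in electronic energy, moves the barrier, counted from the separated molecules, by 0.9 kcal/mol, which counts as about the same. For the continuum of acetonitrile, going from the gas phase to a conductor-like polarizable continuum model of acetonitrile at B3LYP-D3(BJ)/def2-SVP, in electronic energy, raises the barrier, counted from the separated molecules, by 1.9 kcal/mol.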